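Bonds to deal with in `N#CC[CH2:2][N+:7]#[C-:1]>>N#CC[CH2:2][C:1]#[N:7]`: C2-C1 forms, C2-N7 breaks. That is the whole list: one new carbon-carbon bond, one carbon-nitrogen bond gone, and a single molecule on each side of the arrow.

Start with the left side. It is a short open chain: a cyano group, a methylene, then the methylene carbon C2, then N7, then C1 at the very end. N7 and C1 make up the isocyano group, drawn with a triple bond between them, a formal plus on N7 and a formal minus on C1. So C2 is bonded to the nitrogen of that group, and the terminal carbon has no other neighbour.

Now the right side. C2 is bonded to C1, and N7 is the terminal atom. The triple bond between C1 and N7 is still drawn, and the formal charges are gone. Both ends of the chain carry a cyano group, so the product is a symmetric dinitrile with four carbons in a row.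

Atom count: every atom on the left is there on the right, so this is an isomerisation. C1 and N7 stay joined, and what changes is which of the two is attached to C2. The two hydrogens on C2 stay on C2 as drawn. The other cyano group keeps all its bonds. How high is the saddle point between these two structures?

No structure was relaxed in a solvent: each number there rests on single points at the gas-phase geometries and is set against the gas phase; energies are electronic, at B3LYP-D3(BJ)/def2-SVP, the barrier counted from the minimum at the reactant end of the path; 0.5 kcal/mol or less counts as about the same. For this step the calculation gives a barrier of 43.9 kcal/mol in the gas phase. For acetonitrile, the conductor-like model raises the barrier by 1.4 kcal/mol; SMD raises it by 0.6 kcal/mol. The methylene next to the cyano group carries no label, and none of its bonds changes. For toluene, the conductor-like model raises the barrier by 0.7 kcal/mol; SMD raises it by 0.2 kcal/mol: the second counts as about the same as in the gas phase. Acetonitrile leaves the barrier 0.7 kcal/mol above where toluene leaves it, both in the conductor-like model. The charges are IAO charges. C1 is the terminal carbon of the isocyano group, N7 is the nitrogen bonded to it, and C2 is the methylene carbon that carries N7; at these atoms C2-C1 forms and C2-N7 breaks. At the transition state the labelled atoms bear about as much charge, signs aside, as at the reactant end of the path. Of every 100 steps computed alike whose labelled atoms bear about as much charge, signs aside, at the transition state, acetonitrile in the conductor-like model lowers the barrier in 51, leaves it about the same in 33 and raises it in 16: this step is one of the 16 with the higher barrier; in SMD acetonitrile raises this step's barrier.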